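What sits on and next to the reacting atoms in `C/[N:3]=[CH:1]/[C:7](C(=O)C(F)(F)F)=[C:5](/C)[CH3:2]>>C[NH:3]/[CH:1]=[C:7](/C(=O)C(F)(F)F)[C:5](C)=[CH2:2]`? N3 carries a methyl group and is double-bonded to C1. C1 is joined to C7, which carries the trifluoroacetyl group and is double-bonded to C5. C5 carries a methyl group of its own beside C2, the methyl carbon that holds H2.

The step drawn here, read from left to right, is a [1,5] sigmatropic shift of hydrogen from a methyl group, cis to the imine carbon and facing the lone pair of nitrogen, to the nitrogen of a 1-azadiene, giving a dienamine.

Which bonds change as drawn? H2-N3 forms and H2-C2 breaks. C2-C5 rises to a double bond, and so does C7-C1. C5-C7 drops to a single bond, and so does C1-N3.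

What should the shift release? The forecaster reasoned that the trifluoroacetyl group would come into direct conjugation with the new enamine nitrogen. It argued that this push-pull conjugation and a nitrogen-hydrogen bond stronger than an allylic carbon-hydrogen bond would make the step exothermic. The forecaster judged that giving up the tetrasubstituted alkene for a terminal methylene would cost methyl stabilization, and that this loss would offset some of the gain.

What should the shift cost? The forecaster reasoned that the hydrogen would have to bridge two atoms while the pi system reorganized. It thought that the nitrogen end and the developing conjugation should ease the shift compared with an all-carbon diene, but that they would not ease it dramatically.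

How high is the barrier, then? For the energies here, unless something else is named, barriers are counted from the reactant at its lowest located minimum and given in electronic energy, in the gas phase, at ωB97M-V/def2-TZVP//B3LYP-D3(BJ)/def2-SVP.

The calculation gives a 22.3 kcal/mol barrier above the reactant at its lowest located minimum, in electronic energy at ωB97M-V/def2-TZVP//B3LYP-D3(BJ)/def2-SVP in the gas phase.

The blind forecast of 32.0 kcal/mol for the barrier in electronic energy above the reactant at its lowest located minimum at ωB97M-V/def2-TZVP//B3LYP-D3(BJ)/def2-SVP in the gas phase turned out 9.7 kcal/mol too high.

What happens if the count starts at the other zero, the minimum at the reactant end of the path? The step then shows a 22.3 kcal/mol barrier above the minimum at the reactant end of the path, in electronic energy at ωB97M-V/def2-TZVP//B3LYP-D3(BJ)/def2-SVP in the gas phase.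

Does the level of theory move the number? With the saddle point and the minima on both sides kept as optimised at B3LYP-D3(BJ)/def2-SVP, the barrier in electronic energy above the reactant at its lowest located minimum in the gas phase comes to 17.6 kcal/mol at B3LYP-D3(BJ)/def2-SVP, 21.2 kcal/mol at M06-2X/6-311+G(d,p), 23.7 kcal/mol at M06-2X/6-31G(d) and 22.3 kcal/mol at ωB97M-V/def2-TZVP. Two shifts against the level of the geometries complete the comparison. With B3LYP-D3(BJ)/def2-SVP as the reference, M06-2X/6-311+G(d,p)//B3LYP-D3(BJ)/def2-SVP gives a barrier, counted from the reactant at its lowest located minimum, that is 3.6 kcal/mol higher, in electronic energy in the gas phase. With B3LYP-D3(BJ)/def2-SVP as the reference, M06-2X/6-31G(d)//B3LYP-D3(BJ)/def2-SVP gives a barrier, counted from the reactant at its lowest located minimum, that is 6.1 kcal/mol higher, in electronic energy in the gas phase.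

What does a continuum medium do to the barrier? Going from the gas phase to a conductor-like polarizable continuum model of acetonitrile at B3LYP-D3(BJ)/def2-SVP, in electronic energy, moves the barrier, counted from the reactant at its lowest located minimum, by 0.4 kcal/mol: the two values count as about the same, and going from the gas phase to the SMD (solvation model based on density) continuum model of acetonitrile at B3LYP-D3(BJ)/def2-SVP, in electronic energy, moves the barrier, counted from the reactant at its lowest located minimum, by 0.0 kcal/mol: the two values count as about the same. For the other medium, going from the gas phase to a conductor-like polarizable continuum model of toluene at B3LYP-D3(BJ)/def2-SVP, in electronic energy, moves the barrier, counted from the reactant at its lowest located minimum, by 0.2 kcal/mol: the two values count as about the same, and going from the gas phase to the SMD (solvation model based on density) continuum model of toluene at B3LYP-D3(BJ)/def2-SVP, in electronic energy, moves the barrier, counted from the reactant at its lowest located minimum, by 0.1 kcal/mol: the two values count as about the same.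

Where does the step lead? The path ends in a -6.5 kcal/mol reaction energy between the minima at the two ends of the path, in electronic energy at ωB97M-V/def2-TZVP//B3LYP-D3(BJ)/def2-SVP in the gas phase. The path shows a -7.5 kcal/mol reaction energy between the minima at the two ends of the path, in electronic energy at B3LYP-D3(BJ)/def2-SVP in the gas phase. The step has a -6.6 kcal/mol reaction energy between the reactant and the product, each at its lowest located minimum, in electronic energy at ωB97M-V/def2-TZVP//B3LYP-D3(BJ)/def2-SVP in the gas phase.

The blind forecast of -4.0 kcal/mol for the reaction energy in electronic energy between the reactant and the product, each at its lowest located minimum at ωB97M-V/def2-TZVP//B3LYP-D3(BJ)/def2-SVP in the gas phase turned out 2.6 kcal/mol too high.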